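At the reactant end two molecules lie side by side: `[CH:4]#[N+:2][O-:1]` and `N#CCOC(=O)[CH:7]=[CH2:5]`. In the small partner the oxygen O1 carries a formal negative charge, the nitrogen N2 a formal positive one, and N2 is drawn with a triple bond to the carbon C4. In the other partner the terminal methylene carbon C5 is doubly bonded to C7, and C7 bears the ester group, whose alkoxy part ends in a cyano group.

What has to happen to reach `N#CCOC(=O)[C@@H:7]1[O:1][N:2]=[CH:4][CH2:5]1`? Two bonds form. C4-C5 forms between the two carbon ends, and O1-C7 forms between the oxygen and the carbon next to the ester. C4-N2 drops to a double bond, and C5-C7 drops to a single bond. The product is a ring of five atoms: O1, N2, C4, C5 and C7.

Three things are open. How high is the climb? Where on the way does its top lie? Do the two new bonds close at one pace, or does one of them go ahead of the other?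

Two conventions are needed for what comes next. For the energies, barriers are counted from the complex of the two partners; unless something else is named they are given in electronic energy, in the gas phase, at B3LYP-D3(BJ)/def2-SVP. For the bonds, by bond order is meant the Wiberg bond order in the IAO basis.

How high is the climb? For this ring closure the calculation gives a barrier in electronic energy above the complex of the two partners at B3LYP-D3(BJ)/def2-SVP in the gas phase that comes to 13.1 kcal/mol. Beside it stands a barrier in electronic energy above the complex of the two partners at ωB97M-V/def2-TZVP//B3LYP-D3(BJ)/def2-SVP in the gas phase that comes to 16.4 kcal/mol.

Where is the top? Here the transition state lies at 31% of the stretch of the path in which the bonds change.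

What do the two gaps look like a little to the reactant side of that place? The things to watch are the distance between the two carbon ends and the distance from the oxygen to C7, each with its bond order. In the computed path, at 25% of the stretch of the path in which the bonds change the electronic energy at B3LYP-D3(BJ)/def2-SVP in the gas phase is 12.7 kcal/mol above the complex of the two partners, with C4-C5 at 2.23 Å (bond order 0.25), O1-C7 at 2.50 Å (0.13).

Beyond the top, the same two contacts are the ones to look at again, now on the product side of the saddle point. What are the carbon-carbon contact and the oxygen-carbon contact there, and where does the energy stand relative to the complex? On that side, at 52% of the stretch of the path in which the bonds change the electronic energy at B3LYP-D3(BJ)/def2-SVP in the gas phase is 5.2 kcal/mol above the complex of the two partners, with C4-C5 at 1.80 Å (bond order 0.71), O1-C7 at 2.29 Å (0.38).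

That leaves the question of sequence for the two new bonds. As for that, along the path C4-C5 changes before O1-C7.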